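Four bonds have to change in `O=[c:5]1[o:7][n:4][c:9](-[c:2]2ccc(C3CCC3)s2)[o:6]1>>O=[C:5]=[O:7].c1c[c:2]([N:4]=[C:9]=[O:6])sc1C1CCC1`: C2-N4 forms, and C2-C9, N4-O7 and C5-O6 break. I read the drawing the way I read any starting material. It is a five-membered ring of C5, O7, N4, C9 and O6, with a carbonyl oxygen on C5 and a thiophene on C9. That thiophene carries a cyclobutyl group on its other carbon next to sulfur. C2 is the thiophene carbon tied to C9. In the product C2 is tied to N4, so the thiophene has moved from carbon over to nitrogen. C5 leaves with O7 and its carbonyl oxygen as carbon dioxide. C9-O6 rises to a double bond, and O7-C5 rises to a double bond. N4, C9 and O6 stay joined in a row, and that row is the new isocyanate on the thiophene.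

As drawn, from left to right, this step is a loss of carbon dioxide from a dioxazolone to an isocyanate (the Lossen type).

Before I plan anything around this ring, I want a number for the climb. How high is the saddle point? If I swap the energy method and keep the geometries, what happens to that number? And what does a solvent do to it?

One convention comes first: unless something else is named, an energy here is an electronic energy at ωB97M-V/def2-TZVP on geometries from B3LYP-D3(BJ)/def2-SVP in the gas phase and a barrier is counted from the reactant at its lowest located minimum. On that footing the calculation gives a 44.1 kcal/mol barrier at ωB97M-V/def2-TZVP//B3LYP-D3(BJ)/def2-SVP in the gas phase, in electronic energy, above the reactant at its lowest located minimum.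

Now the method gets swapped while the atoms stay where they are. The barrier in electronic energy above the reactant at its lowest located minimum in the gas phase, always with the saddle point and the minima on both sides as optimised at B3LYP-D3(BJ)/def2-SVP, comes to 40.4 kcal/mol at B3LYP-D3(BJ)/def2-SVP, 45.9 kcal/mol at M06-2X/6-311+G(d,p), 47.7 kcal/mol at PBE0-D3(BJ)/def2-SVP, 45.0 kcal/mol at ωB97X-D/def2-TZVP and 44.1 kcal/mol at ωB97M-V/def2-TZVP.

The useful reference is the method that built the geometries. Against that reference, from B3LYP-D3(BJ)/def2-SVP to M06-2X/6-311+G(d,p)//B3LYP-D3(BJ)/def2-SVP the barrier, counted from the reactant at its lowest located minimum, rises by 5.5 kcal/mol; both barriers are in electronic energy in the gas phase. The next comparison uses the same reference: from B3LYP-D3(BJ)/def2-SVP to PBE0-D3(BJ)/def2-SVP//B3LYP-D3(BJ)/def2-SVP the barrier, counted from the reactant at its lowest located minimum, rises by 7.3 kcal/mol; both barriers are in electronic energy in the gas phase. The third one goes the same way through the comparison: from B3LYP-D3(BJ)/def2-SVP to ωB97X-D/def2-TZVP//B3LYP-D3(BJ)/def2-SVP the barrier, counted from the reactant at its lowest located minimum, rises by 4.6 kcal/mol; both barriers are in electronic energy in the gas phase.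

Solvent comes last, with two solvents and two continuum models for each. For the first solvent, going from the gas phase to a conductor-like polarizable continuum model of acetonitrile at B3LYP-D3(BJ)/def2-SVP, in electronic energy, lowers the barrier, counted from the reactant at its lowest located minimum, by 1.1 kcal/mol. With its second model, going from the gas phase to the SMD (solvation model based on density) continuum model of acetonitrile at B3LYP-D3(BJ)/def2-SVP, in electronic energy, lowers the barrier, counted from the reactant at its lowest located minimum, by 1.1 kcal/mol. For the other solvent, going from the gas phase to a conductor-like polarizable continuum model of toluene at B3LYP-D3(BJ)/def2-SVP, in electronic energy, moves the barrier, counted from the reactant at its lowest located minimum, by 0.5 kcal/mol: the two values count as about the same. With its second model, going from the gas phase to the SMD (solvation model based on density) continuum model of toluene at B3LYP-D3(BJ)/def2-SVP, in electronic energy, moves the barrier, counted from the reactant at its lowest located minimum, by 0.6 kcal/mol: the two values count as about the same.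

That leaves the destination, `O=C=O` and `O=C=Nc1ccc(C2CCC2)s1`. The step has a -38.1 kcal/mol reaction energy at ωB97M-V/def2-TZVP//B3LYP-D3(BJ)/def2-SVP in the gas phase, in electronic energy, between the minima at the two ends of the path. The path shows a -43.2 kcal/mol reaction energy at B3LYP-D3(BJ)/def2-SVP in the gas phase, in electronic energy, between the minima at the two ends of the path.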